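Let us start with two molecules on the board. `C=[N:5][CH2:4][O:12][CH:1]=O` opens the first reaction, and `CC[C@@H:3]([OH:8])[CH2:11][CH:9]=[O:2]` opens the second reaction.

We read the starting molecule of the first reaction along its chain. At one end a terminal methylene carbon is doubly bonded to the nitrogen N5, and this pair is an imine. N5 holds the methylene carbon C4 by a single bond, C4 holds the oxygen O12, and O12 holds the formyl carbon C1. C1 carries one hydrogen and a carbonyl oxygen, and with O12 it makes up a formate ester. We have an imine, a formate ester, and one methylene group, C4, that joins the two. Every hydrogen of the molecule sits on carbon: two on the imine methylene, two on C4, one on C1.

The whole change is `C=[N:5][CH2:4][O:12][CH:1]=O>>[O:12]=[CH2:4].C=[N:5][CH:1]=O`. The formyl carbon trades its oxygen partner for nitrogen. C1-N5 forms. C1-O12 breaks, and C4-N5 breaks. C4-O12 rises to a double bond. The reacting atoms C1, N5, C4 and O12 form a ring of four at the saddle point. What we hold at the end is `[O:12]=[CH2:4]`, formaldehyde, made of C4 and O12 with a carbonyl group that is new, and `C=[N:5][CH:1]=O`, in which the imine nitrogen now bears the formyl group directly. The five hydrogens stay on the carbons where they were drawn.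

Now the starting molecule of the second reaction. An ethyl group sits on the stereocentre C3, and C3 also bears the hydroxyl oxygen O8 with its hydrogen H8. C3 is bonded to the methylene carbon C11, and C11 is bonded to the aldehyde carbon C9, whose carbonyl oxygen is O2. It is a chain of five carbons, an aldehyde with a hydroxyl group two carbons away from the carbonyl carbon. Nine of its hydrogens sit on carbon and one, H8, sits on oxygen.

Written out, the change is `CC[C@@H:3]([OH:8])[CH2:11][CH:9]=[O:2]>>CC[CH:3]=[O:8].[OH:2][CH:9]=[CH2:11]`. H8 passes from one oxygen to the other, and the carbon chain parts between the hydroxyl-bearing carbon and its methylene neighbour. O2-H8 forms. O8-H8 breaks, and C3-C11 breaks. C3-O8 rises to a double bond, C11-C9 rises to a double bond, and C9-O2 drops to a single bond. The reacting atoms O2, H8, O8, C3, C11 and C9 form a ring of six at the saddle point. At the end we hold `CC[CH:3]=[O:8]`, propanal, whose carbonyl group is new, and `[OH:2][CH:9]=[CH2:11]`, an enol: the old aldehyde oxygen now carries H8, and a carbon-carbon double bond stands where C11 and C9 were singly bonded.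

We step back and look at both drawings. Each starts from an open chain with no ring drawn. In each, one bond forms and two bonds break, and the changing bonds run round a closed loop of atoms. Each sets free an aldehyde whose carbonyl group is made from a carbon-oxygen single bond of the starting chain. They part in much else. The loop has four members in the first reaction and six in the second reaction. The first reaction has a nitrogen in its loop; the second reaction has two oxygens, three carbons and a hydrogen. The atom that changes partners is a formyl carbon in the first reaction and a hydrogen atom in the second reaction. The first reaction breaks a carbon-oxygen and a carbon-nitrogen bond; the second reaction breaks a carbon-carbon bond and an oxygen-hydrogen bond. The first reaction keeps its formyl carbonyl group and its imine untouched, while the second reaction turns its aldehyde into an enol.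

Read off the two loops, one or more of the bonds that form or break in the second reaction end at a hydrogen atom, in the first reaction none does; both start from one molecule and end as more than one.

The level is ωB97M-V/def2-TZVP on geometries from B3LYP-D3(BJ)/def2-SVP in the gas phase throughout; each barrier is counted from the minimum at the reactant end of the path. A frequency calculation at B3LYP-D3(BJ)/def2-SVP gives the zero-point and thermal terms; the temperature is 298.15 K. The first reaction's barrier in kcal/mol: electronic energy 43.5; with zero-point energy 42.4; enthalpy 41.8; free energy (harmonic, 1 atm) 43.7; free energy (low modes after Grimme, 1 M) 43.4. From electronic energy to free energy, the second reaction's barrier in kcal/mol reads 39.1 (electronic energy), 35.5 (zero-point energy added), 35.3 (enthalpy), 35.7 (free energy, harmonic, 1 atm), 35.7 (free energy, low modes after Grimme, 1 M). From 1 atm to 1 M neither free-energy barrier moves: in each reaction one species becomes one saddle point. What is left of the last step once the standard state is set aside, about -0.3 in the first reaction and about +0.1 kcal/mol in the second, is the low modes' treatment after Grimme.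

On the hydrogen shift and the formyl shift the calculation finds that adding zero-point energy moves the second reaction's barrier by -3.6 and the first reaction's by -1.1 kcal/mol: the second reaction's step is the lower by 2.5 kcal/mol. Five bonds to hydrogen stand in the imine ester on the board and ten in the hydroxy aldehyde, and the first reaction has five modes above 2,500 cm-1 in the reactant and five at the saddle point; the second has ten and nine; in both the first count equals the number of bonds to hydrogen atoms. In the hydroxy aldehyde O8-H8 breaks, and of the two zero-point steps the modes above 2,500 cm-1 give +0.1 in the first reaction and -4.6 kcal/mol in the second, 4.7 kcal/mol apart, the lower in the second reaction; all other modes together give -1.2 in the first and +1.0 kcal/mol in the second. Between our two rings, the zero-point step is the lower where a hydrogen is among the atoms whose bonds form or break, as in 78 of 100 pairs of this kind. The modes above 2,500 cm-1 are the stretches of the bonds to hydrogen; in the second reaction the one such bond that breaks has no stretch of that kind at the saddle point: it has become the motion over the barrier, which carries no zero-point energy: so the second reaction's barrier with zero-point energy falls. For the formyl shift through its ring of four, -1.1 kcal/mol is the first reaction's zero-point step; the 2,894 reactions from one molecule with no hydrogen among the atoms whose bonds form or break, whose changing bonds close a ring of four, have a median of -1.9, with the first tenth at -3.3 and the last at -0.8 kcal/mol: it lies between the two tenths. The hydroxy aldehyde has its own company: among the 445 reactions from one molecule, where a hydrogen goes from oxygen to oxygen, the zero-point step has a median of -3.3 and its first and last tenth at -4.4 and -1.8 kcal/mol: the second reaction's, -3.6 kcal/mol, lies between these two tenths. Formyl shift against hydrogen shift, the first reaction's barrier is the higher in both: by 4.4 kcal/mol in electronic energy and by 7.7 kcal/mol in free energy (low modes after Grimme, 1 M), a gap wider by 3.3 kcal/mol.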